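Two bonds have to be broken in `COC(OC)[C@@H]1C[C@@H:9]2[CH:2]=[CH:1][C@H:3]1[N:4]=[N:8]2>>COC(OC)[C@@H]1C[CH:9]=[CH:2][CH:1]=[CH:3]1.[N:8]#[N:4]`, C9-N8 and N4-C3, and no pair of atoms has to be newly joined. Their loss sets free N8 and N4 as dinitrogen, in which N8-N4 is a triple bond. The reactant is a neutral cyclic azo compound with an acetal side chain: N8 and N4 share a double bond, N8 stands on C9, and N4 stands on C3. Two carbon links run between C9 and C3. One passes through C2 and C1, two alkene carbons that each bear one hydrogen. The other passes through a methylene group, attached to C9, and a methine carbon, attached to C3. That methine carbon bears the dimethoxymethyl group, whose central carbon holds two methoxy groups and one hydrogen. C9 and C3 each bear one hydrogen as well. The carbon product is a cyclohexadiene. In it, C9-C2 and C3-C1 rise to double bonds, C1-C2 drops to a single bond, and C9 and C3 have no nitrogen neighbour.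

Of this reaction's class 30 reactions are computed by us and summarised on a card (the numbers of one class's reactions, counted together); each is, as drawn, a retro-Diels-Alder loss of dinitrogen from the bridged adduct of an azine and an alkene or allene; they all start from the adduct of 3-methyl-1,2,4,5-tetrazine, pyridazine or a 1,2,4-triazine, and a monosubstituted alkene, an (E)-1,2-disubstituted alkene, a 1,1-disubstituted alkene or a cyclopropene; in all they have 13 to 15 non-hydrogen atoms. The level is ωB97M-V/def2-TZVP//B3LYP-D3(BJ)/def2-SVP in the gas phase, the energies are electronic, and a barrier counts from the minimum at the reactant end of the path. 10.2 kcal/mol is the card's median barrier, and 9.3 kcal/mol to 12.6 kcal/mol holds eight of ten of its barriers. Estimating each member by the median of all the others gives a mean absolute error of 1.1 kcal/mol, and 83% of the members come out within two kcal/mol. Estimated from the other members alone, this reaction's barrier is 10.2 kcal/mol. This reaction's calculated barrier is 10.2 kcal/mol. This barrier lies inside the span in which eight of ten of the card's barriers lie. Estimate and calculation agree to the tenth, where the card's mean error is 1.1 kcal/mol. Of the two breaking bonds the card counts, in each reaction, the shorter and the longer; at the saddle point, eight of ten of the card's reactions show the shorter breaking bond (N4-C3 here) at 1.77 Å to 1.81 Å; estimate 1.80 Å, calculation 1.82 Å; eight of ten of the card's reactions show the longer breaking bond (C9-N8 here) at 1.83 Å to 1.88 Å; estimate 1.84 Å, calculation 1.83 Å.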